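Which bonds have to be made and broken is read from the labelled atoms of the reaction as drawn: `C[c:1]1[n:3][n:4][cH:9][n:11][n:2]1.C[Se][CH:10]=[CH2:8]>>C[Se][C@H:10]1[C@H:9]2[N:4]=[N:3][C@:1](C)([N:2]=[N:11]2)[CH2:8]1`. As drawn, from left to right, this step is a Diels-Alder reaction of an azine with an alkene.

What are the two molecules? The azine `C[c:1]1[n:3][n:4][cH:9][n:11][n:2]1` is a six-membered ring of four nitrogen atoms and two carbon atoms, a tetrazine. Going round the ring from C1, the atoms are N3, N4, C9, N11 and N2, so the two carbons stand opposite each other, each flanked by two nitrogens. C1 carries a methyl group and C9 a hydrogen. The alkene `C[Se][CH:10]=[CH2:8]` is methyl vinyl selenide: a selenium atom holds a methyl group and the alkene carbon C10, and C10 is doubly bonded to the methylene end C8.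

Which bonds are new? Two bonds form. C1-C8 forms between the methyl-bearing ring carbon and the methylene end, and C9-C10 forms between the hydrogen-bearing ring carbon and the selenium-bearing alkene carbon.

What happens to the bonds already there? Nothing breaks outright, and every other change is one of bond order. C8-C10 drops to a single bond. In the ring, C1-N2, C1-N3, N4-C9 and N11-C9 each drops to a single bond, while N2-N11 and N3-N4 each rises to a double bond.

What does the product hold? All six ring atoms of the azine stay in `C[Se][C@H:10]1[C@H:9]2[N:4]=[N:3][C@:1](C)([N:2]=[N:11]2)[CH2:8]1`, now a bicyclic skeleton with C1 and C9 as bridgeheads. Three bridges join them: two nitrogen pairs and the two-carbon bridge from the alkene, whose C10 bears the selenium atom with its methyl group.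

On geometries from B3LYP-D3(BJ)/def2-SVP throughout: electronic energies in the gas phase, with barriers from the separated molecules.

Between B3LYP-D3(BJ)/def2-SVP and B3LYP-D3(BJ)/def2-TZVP this step's barrier moves by +3.8 kcal/mol: from 9.8 kcal/mol to 13.6 kcal/mol. Eight of ten of the 221 steps of its class computed alike show a move between +3.6 kcal/mol and +5.5 kcal/mol, with a median of +4.3 kcal/mol: this step lies inside that span. The barrier at B3LYP-D3(BJ)/def2-SVP with the class's median added came within 1.2 kcal/mol of the barrier at B3LYP-D3(BJ)/def2-TZVP in eight of ten or more of these steps: allow for as much on a next step of the class. Tried on this step: 14.1 kcal/mol expected, 13.6 kcal/mol found at B3LYP-D3(BJ)/def2-TZVP: off by 0.5 kcal/mol, inside the allowance.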